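`CC[N+:3](=[CH2:7])[O-:1].Clc1cccc([C:4]#[N:2])c1`

Let us start with what stands on the board. On one side we have a positively charged nitrogen, N3, which carries an ethyl group, a double bond to the methylene end C7, and a bond to O1, the atom with the negative charge. On the other side a cyano group, C4 joined to N2 by a triple bond, sits on a phenyl ring, and a chlorine stands meta to it on that ring.

Written out, the reaction is `CC[N+:3](=[CH2:7])[O-:1].Clc1cccc([C:4]#[N:2])c1>>CC[N:3]1[CH2:7][N:2]=[C:4](c2cccc(Cl)c2)[O:1]1`.

As drawn, from left to right, this step is a 1,3-dipolar cycloaddition of a nitrone to a nitrile.

On the right of the arrow we read a ring of five atoms. N3 keeps its ethyl group and C4 keeps its phenyl ring. Two bonds form, C7-N2 and O1-C4. C7 and O1 both sit on N3, and each takes up one of the new bonds. C7-N3 drops to a single bond. N2-C4 is drawn triple on the left and double on the right. The formal charges on N3 and O1 are gone on the right.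

What we want to know now is how the energy runs between the two sides of this arrow, and how the new bonds grow along the way. For that we fix our terms: barriers are counted from the complex of the two partners; unless something else is named they are given in electronic energy, in the gas phase, at B3LYP-D3(BJ)/def2-SVP. And for the bonds, bond orders are Wiberg bond orders in the IAO basis.

Take the pairs C7 with N2 and O1 with C4. 1% into the stretch of the path in which the bonds change, the electronic energy at B3LYP-D3(BJ)/def2-SVP in the gas phase stands at 5.7 kcal/mol above the complex of the two partners; C7-N2 is 2.68 Å long (bond order 0.04), O1-C4 is 2.48 Å long (0.06).

How high does the path reach? The climb comes out as a barrier of 17.9 kcal/mol in electronic energy above the complex of the two partners at B3LYP-D3(BJ)/def2-SVP in the gas phase. Beside it stands a barrier of 18.5 kcal/mol in electronic energy above the complex of the two partners at ωB97M-V/def2-TZVP//B3LYP-D3(BJ)/def2-SVP in the gas phase.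

Where does the transition state lie? The transition state comes at 58% of the stretch of the path in which the bonds change. And how far have the bond changes come there? Judged by how far the bond changes have come at the transition state, 40% on average (under 40% early, over 60% late), the transition state is central; the per cent of the stretch says where it lies on the way, which is another measure. Which of O1-C4 and C7-N2 has come further at the transition state? O1-C4 and C7-N2 are about equally far along at the transition state.

Do these two bonds change together along the path, or one after the other? Along the path O1-C4 and C7-N2 change together. In numbers, C7-N2 reaches half of its change at 65% of the stretch of the path in which the bonds change, and O1-C4 reaches half of its change at 64% of that stretch. Along the path the bonds change in one stage.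

We return to C7 and N2, and to O1 and C4, at the close of the stretch. 100% into the stretch of the path in which the bonds change, the electronic energy at B3LYP-D3(BJ)/def2-SVP in the gas phase stands at 12.2 kcal/mol below the complex of the two partners; C7-N2 is 1.50 Å long (bond order 0.97), O1-C4 is 1.41 Å long (0.99). The point at 100% of that stretch is not the path's end: its energy stands 6.4 kcal/mol above the minimum at the product end of the path. The step comes with a -18.6 kcal/mol reaction energy in electronic energy between the minima at the two ends of the path at B3LYP-D3(BJ)/def2-SVP in the gas phase.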